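The walk starts at the primary amide of the drawn structure: `[CH2:4]1[CH2:2][N:5]([C:6](C)(c2nc3c(C(N)=O)cccc3[nH]2)C)[CH2:7][CH2:1][CH2:3]1`. The amide carbon is attached to the benzene ring of a benzimidazole, and the fused imidazole ring holds a hydrogen on a nitrogen. The imidazole carbon between the nitrogens bears C6, a quaternary carbon with methyl groups and a bond to N5. N5 closes a saturated ring through the path N5-C2-C4-C3-C1-C7, and C7 is bonded back to N5. What happens here is a piperidine ring passing out of its chair. The ring carbons C2, C4, C3, C1 and C7 bear hydrogens alone, and the whole benzimidazole unit reaches the ring through C6 on N5. The structures and energies were computed with a neural network potential named OrbMol v2. The drawing leaves several matters open. Which ring shapes mark the ends of the step, and how does C6 stand on N5 at the start? How deep is the pucker at each point, and does the geometry at N5 change on the way? What does the passage cost, and where does the end lie against the start? The ring starts as a chair and ends as a twist-boat. The chair is the one in which C6 on N5 is equatorial. The ring's puckering amplitude is 0.59 Å in the chair, 0.61 Å at the top and 0.80 Å in the twist-boat. The angle sum at N5 reads 336° at the top, against about 340° in the chair and about 340° in the twist-boat. Counting starts at the first minimum, with gas-phase electronic energy, unless said otherwise. The passage from the chair to the top costs a 10.7 kcal/mol barrier in electronic energy. The path began from one starting conformer. The end lies 5.1 kcal/mol above the start in electronic energy. The twist-boat is held by a barrier of 5.6 kcal/mol in electronic energy for the way back. The potential was fitted to ωB97M-V in def2-TZVPD. The thermal treatment of the step gives 10.8 kcal/mol as the free energy of activation at 298 K (Grimme's treatment of low modes). In free energy at 298 K the end lies at 5.0 kcal/mol against the start. The step stops before the opposite chair, which was not computed.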